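Given `CC(=O)[N-:4][N+:5](C)=[CH2:8]` and `c1cc([C:3]#[CH:2])co1`, which carbon of the triple bond ends up bonded to C8? Let us read the drawings slowly. The molecule with the two nitrogens has an acetyl group on N4, and N4 carries the negative charge. N5 carries the positive charge and a methyl group, and a double bond joins it to the methylene carbon C8. The alkyne has its triple bond running from C3, which bears the furan ring, to C2, which bears a hydrogen. We call C3 the substituted carbon.

C8 and N4 are the two atoms that take up new bonds, and C3 and C2 are their partners. There are two ways to pair them. One pairing is `CC(=O)[N-:4][N+:5](C)=[CH2:8].c1cc([C:3]#[CH:2])co1>>CC(=O)[N:4]1[N:5](C)[CH2:8][C:3](c2ccoc2)=[CH:2]1`. Here C8-C3 forms and N4-C2 forms, the substituted carbon ends up bonded to carbon, and we have the substituted carbon at carbon path. The other pairing is `CC(=O)[N-:4][N+:5](C)=[CH2:8].c1cc([C:3]#[CH:2])co1>>CC(=O)[N:4]1[N:5](C)[CH2:8][CH:2]=[C:3]1c1ccoc1`. Here C8-C2 forms and N4-C3 forms, the substituted carbon ends up bonded to nitrogen, and we have the substituted carbon at nitrogen path.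

Look at what that does to the products. On the carbon path, the furan ring stands on C3 beside the methylene carbon C8, and C2 with its hydrogen is bonded to N4. On the nitrogen path, C3 with the furan ring is bonded directly to N4, which also holds the acetyl group. On either path, C8-N5 drops to a single bond and C3-C2 goes from triple to double as drawn. Each product holds a five-membered ring with two adjacent nitrogens.

Two questions now stand on the board. How far have the new bonds come at each saddle point? And how high is each barrier?

We need a yardstick for the bonds. For that yardstick, by bond order is meant the Wiberg bond order in the IAO basis, at B3LYP-D3(BJ)/def2-SVP. We walk along the pairing of C8 with C3 up to its saddle point. C8-C3 has made 31% of its change in bond order at the transition state of the substituted carbon at carbon path, and N4-C2 has made 23% of its change in bond order. Now the other pairing, with C8 on C2. C8-C2 has made 33% of its change in bond order at the transition state of the substituted carbon at nitrogen path, and N4-C3 has made 15% of its change in bond order.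

We need a convention before any height goes on the board. Unless the sentence names something else, read every energy as electronic energy at ωB97M-V/def2-TZVP on geometries from B3LYP-D3(BJ)/def2-SVP in the gas phase and every barrier as measured from the separated molecules. Now we put the two saddle points side by side. From the substituted carbon at carbon path to the substituted carbon at nitrogen path the barrier in electronic energy above the separated molecules at ωB97M-V/def2-TZVP//B3LYP-D3(BJ)/def2-SVP in the gas phase goes up by 1.4 kcal/mol, from 11.6 kcal/mol to 13.0 kcal/mol. On the verdict, the substituted carbon at carbon path is favoured over the substituted carbon at nitrogen path, of the paths computed. That verdict stands at ωB97M-V/def2-TZVP, and only a minority of the levels tried name the same path.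

What sets the two saddle points apart? Do they differ in overall progress? The mean share of their change in bond order that the two forming bonds have made at the transition state of the substituted carbon at carbon path, 27%, and that at the transition state of the substituted carbon at nitrogen path, 24%, are about the same. How evenly do the two new bonds share that progress? The synchronicity at the transition state of the substituted carbon at nitrogen path, 0.61, is smaller than that at the transition state of the substituted carbon at carbon path, 0.84. And on the nitrogen path, which new bond is out in front? At the transition state of the substituted carbon at nitrogen path, C8-C2 is further along than N4-C3. Where do the saddle points stand along their paths? The transition state is early in both paths.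

We turn to the two products. The reaction energy in electronic energy between the separate, relaxed molecules of the two sides at ωB97M-V/def2-TZVP//B3LYP-D3(BJ)/def2-SVP in the gas phase on the substituted carbon at nitrogen path, -61.4 kcal/mol, is higher than that on the substituted carbon at carbon path, -64.3 kcal/mol.

One more line goes on the board, the barriers at the level of the geometries themselves. The barrier in electronic energy above the separated molecules at B3LYP-D3(BJ)/def2-SVP in the gas phase on the substituted carbon at nitrogen path, 6.8 kcal/mol, is lower than that on the substituted carbon at carbon path, 7.9 kcal/mol.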